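Seeing the two reactants, the forecaster thought at once of one crowded event, with several bonds changing in a compact arrangement. Here is what can be read from the drawings. The reactants are `N/[CH:7]=[CH:5]\C[CH3:4]` and `[O:9]=[CH2:3]`, and the single product is `N[CH:7]([CH2:3][OH:9])[CH:5]1C[CH2:4]1`. C4 is the methyl carbon of the chain and carries H4. C7 bears the amino group and is drawn with a double bond to C5. Between the reactant and product drawings, C4-H4 breaks and O9-H4 forms. C5-C4 forms, which makes a three-membered ring. C7-C3 forms as the new carbon-carbon link to the aldehyde carbon. C7-C5 drops to a single bond, and C3-O9 drops to a single bond. The six reacting atoms make up a ring of six at the saddle point.

Now the forecaster's reasoning. The forecaster argued that bonding at the carbon next to nitrogen is the less natural sense for this amine-bearing alkene, so the nitrogen would help only a little. It reasoned that the aldehyde should take up hydrogen readily at oxygen and accept a carbon readily at its carbon. The forecaster judged that closing a three-membered ring from an unactivated methyl group should be costly, so it expected a barrier above that of an ordinary ene-type addition. The forecaster held that the two pi bonds spent and the bonds made would roughly balance against the cost of the small ring. From that balance it expected a transition state that is central. It guessed a still long C7-C3 contact, and it expected H4 to sit about evenly between C4 and O9.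

Next, the geometry that the calculation gives. The saddle point shows 2.06 Å for C5-C4 and 1.37 Å for O9-H4 and 1.74 Å for C7-C3 and 1.27 Å for C4-H4 at the transition state. A note on definitions for what comes next: the bond orders are of Wiberg's kind, in the IAO basis and the charges are IAO charges, at B3LYP-D3(BJ)/def2-SVP on the data set's geometries. For the carbon-carbon link the calculation gives a C7-C3 bond order of 0.70 at the transition state, and C7-C3 has made 72% of its change in bond order. For the ring closure: C5-C4 has made 34% of its change in bond order. For the hydrogen: C4-H4 has made 41% of its change in bond order, and O9-H4 has made 37% of its change in bond order. Comparing the two halves of the hydrogen shift: at the transition state, C4-H4 and O9-H4 are about equally far along. Over the whole set, the four forming and breaking bonds have made 46% of their change in bond order on average at the transition state.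

Then the energies, with the convention noted once: barriers are counted from the separate reactants, each as the data set optimised it on its own; unless something else is named they are given in electronic energy, in the gas phase, at B3LYP-D3/TZVP. The energies are the RGD1 data set's own, at B3LYP-D3/TZVP; the set assigned the saddle point to this reaction with a trained classifier and reports no path followed from it at a DFT level; bond orders and charges are ours, at B3LYP-D3(BJ)/def2-SVP on the data set's geometries. The calculation gives a barrier of 52.5 kcal/mol in electronic energy at B3LYP-D3/TZVP in the gas phase (above the separate reactants, each as the data set optimised it on its own). For the two sides it gives a reaction energy of -2.7 kcal/mol in electronic energy at B3LYP-D3/TZVP in the gas phase (between the molecules of the two sides, each as the data set optimised it on its own). For the back reaction it gives a reverse barrier of 55.2 kcal/mol in electronic energy at B3LYP-D3/TZVP in the gas phase (above the product as the data set optimised it on its own).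

Verdicts, item by item, for my own calibration. On the height: the blind forecast of 62.0 kcal/mol for the barrier in electronic energy at B3LYP-D3/TZVP in the gas phase (above the separate reactants, each as the data set optimised it on its own) came out 9.5 kcal/mol too high. On the look of the saddle point: the blind forecast that the transition state would be central holds: the saddle point is central. On the hydrogen at oxygen: the blind forecast of 1.30 Å for O9-H4 at the transition state came out 0.07 Å too short, which counts as a hit. On the carbon-carbon link: the forecast of 2.10 Å for C7-C3 came out 0.36 Å too long.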